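`[CH-:9]=[NH2+:8].C/C=C(/C)[CH2:5]C`

The bonds to be made and broken here lie among C9, C5, H5 and N8, in this reaction: `[CH-:9]=[NH2+:8].C/C=C(/C)[CH2:5]C>>C/C=C(/C)[CH:5](C)[CH2:9][NH2:8]`. The steps of its class are taken from two public data sets and computed anew: those in which the same pattern of bonds between the same elements forms, breaks and changes in order. Start with `[CH-:9]=[NH2+:8]`, which has two heavy atoms, C9 and N8, joined by a double bond. C9 carries one hydrogen and a formal negative charge; N8 carries two hydrogens and a formal positive charge, and the molecule as a whole is neutral. The other molecule, `C/C=C(/C)[CH2:5]C`, is an alkene of six carbons. One alkene carbon bears a methyl group and a hydrogen; the other bears a methyl group and an ethyl group. C5 is the methylene carbon of that ethyl group: it stands directly on the alkene, and it carries the ethyl group's methyl and two hydrogens, one of them H5. The carbon-carbon double bond stands unchanged on both sides of the arrow. Two bonds form in this step, C9-H5 and C9-C5, and one breaks, C5-H5. C9-N8 drops to a single bond in the same step. At the saddle point C9, C5 and H5 form a ring of three atoms, and C9-N8 lies outside that ring. New in the product `C/C=C(/C)[CH:5](C)[CH2:9][NH2:8]` are the bonds C9-C5 and C9-H5: C5 now bears C9 in place of H5, C9 is a methylene group carrying N8, and N8 is a neutral amine nitrogen with two hydrogens. The formal charges are gone. The geometries come from B3LYP-D3(BJ)/def2-SVP; the barriers, electronic energies in the gas phase, count from the separated molecules. Between B3LYP/def2-SVP and B3LYP-D3(BJ)/def2-SVP this step's barrier moves by -6.2 kcal/mol: from 16.9 kcal/mol to 10.7 kcal/mol. Over 48 steps of the class, computed alike, that change has a median of -4.5 kcal/mol; its middle eight tenths run from -6.2 kcal/mol to -3.6 kcal/mol: this step lies at the lower edge of that span. A next step of this class computed alike: its barrier at B3LYP/def2-SVP plus the class's median, give or take 1.7 kcal/mol, is what to expect at B3LYP-D3(BJ)/def2-SVP: it held in eight of ten or more of these steps. On this step itself 16.9 kcal/mol with the median added gives 12.4 kcal/mol, 1.7 kcal/mol from the 10.7 kcal/mol at B3LYP-D3(BJ)/def2-SVP: within that allowance; taken as it is, the barrier at B3LYP/def2-SVP misses that at B3LYP-D3(BJ)/def2-SVP by 6.2 kcal/mol; this step is one of the 48 steps counted.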